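`CO[B:4](OC)[C@@H:1]1[CH:5]=[CH:2][CH:6]=[C:3]1C(F)F`

On the left, a dimethoxyboryl group sits on C1, a ring carbon that also carries one hydrogen. C1 has two ring neighbours: C5, which carries only a hydrogen, and C3, which bears the difluoromethyl group. The step as drawn is `CO[B:4](OC)[C@@H:1]1[CH:5]=[CH:2][CH:6]=[C:3]1C(F)F>>CO[B:4](OC)[C@H:5]1[CH:1]=[C:3](C(F)F)[CH:6]=[CH:2]1`. The bond B4-C5 forms and B4-C1 breaks. In the ring, C1-C3 rises to a double bond and C2-C6 rises to a double bond, while C5-C2 drops to a single bond and C6-C3 drops to a single bond. Boron ends on C5, whose ring neighbours are C1 and C2.

The step drawn here, read from left to right, is a [1,5]-sigmatropic shift of a boryl group around a cyclopentadiene ring.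

How high should the climb be? The forecaster reasoned that the empty p orbital on boron could interact with the diene as the group migrates. It argued that donation from the two alkoxy groups into that orbital would keep the barrier from being very low.

What should the move of boron do to the energy? The forecaster judged the difluoromethyl group on C3 to be the key difference between the two ends. It expected the product to gain from having boron on C5, away from that group. It also thought the product diene would be slightly more substituted at its internal positions. It concluded that the step should release energy.

Now the height of the saddle point. From here on, unless something else is named, an energy here is an electronic energy at ωB97M-V/def2-TZVP on geometries from B3LYP-D3(BJ)/def2-SVP in the gas phase and a barrier is counted from the reactant at its lowest located minimum. Bare electronic energy comes first, and the calculation gives a 16.4 kcal/mol barrier in electronic energy above the reactant at its lowest located minimum at ωB97M-V/def2-TZVP//B3LYP-D3(BJ)/def2-SVP in the gas phase. The blind forecast of 17.0 kcal/mol for the barrier in electronic energy above the reactant at its lowest located minimum at ωB97M-V/def2-TZVP//B3LYP-D3(BJ)/def2-SVP in the gas phase turned out 0.6 kcal/mol too high, which counts as a hit.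

What does each further kind of energy make of that saddle point? With zero-point energy, the step has a 15.4 kcal/mol barrier in electronic energy with zero-point energy above the reactant at its lowest located minimum at ωB97M-V/def2-TZVP//B3LYP-D3(BJ)/def2-SVP in the gas phase. Enthalpy comes next, with a 15.2 kcal/mol barrier in enthalpy above the reactant at its lowest located minimum at ωB97M-V/def2-TZVP//B3LYP-D3(BJ)/def2-SVP in the gas phase.

The free energy of activation is the difference in free energy between the saddle point and the reactant. The harmonic treatment yields a 16.2 kcal/mol barrier in free energy (harmonic, 1 atm) above the reactant at its lowest located minimum at ωB97M-V/def2-TZVP//B3LYP-D3(BJ)/def2-SVP in the gas phase. Treating the low modes separately yields a 15.8 kcal/mol barrier in free energy (low modes after Grimme, 1 atm) above the reactant at its lowest located minimum at ωB97M-V/def2-TZVP//B3LYP-D3(BJ)/def2-SVP in the gas phase. A change of standard state brings a 16.2 kcal/mol barrier in free energy (harmonic, 1 M) above the reactant at its lowest located minimum at ωB97M-V/def2-TZVP//B3LYP-D3(BJ)/def2-SVP in the gas phase. The same change with the low modes treated separately brings a 15.8 kcal/mol barrier in free energy (low modes after Grimme, 1 M) above the reactant at its lowest located minimum at ωB97M-V/def2-TZVP//B3LYP-D3(BJ)/def2-SVP in the gas phase.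

Where does the step lead? The path ends at a 2.7 kcal/mol reaction energy in electronic energy between the minima at the two ends of the path at ωB97M-V/def2-TZVP//B3LYP-D3(BJ)/def2-SVP in the gas phase. Next stands a 5.0 kcal/mol reaction energy in electronic energy between the minima at the two ends of the path at B3LYP-D3(BJ)/def2-SVP in the gas phase. Last comes a 1.7 kcal/mol reaction energy in electronic energy between the reactant and the product, each at its lowest located minimum at ωB97M-V/def2-TZVP//B3LYP-D3(BJ)/def2-SVP in the gas phase. The blind forecast of -2.0 kcal/mol for the reaction energy in electronic energy between the reactant and the product, each at its lowest located minimum at ωB97M-V/def2-TZVP//B3LYP-D3(BJ)/def2-SVP in the gas phase turned out 3.7 kcal/mol too low.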